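The groups next to the metal come first, and this drawing holds them all: `[Pd+:6]([c:5]1nc2c(nc1-c1cn(c3c1cc(cc3)OC)C(C)C)cccc2)(<-[OH:4][B-:2]1(OCCO1)[c:1]1ccc(cc1)F)<-[P:3](C(C)C)(C(C)C)C(C)C>>[Pd:6](<-[OH:4][B:2]1OCCO1)([c:1]1ccc(cc1)F)([c:5]1c(-c2c3cc(ccc3n(C(C)C)c2)OC)nc2c(n1)cccc2)<-[P:3](C(C)C)(C(C)C)C(C)C`. Pd6 carries triisopropylphosphine through P3. C5 of a quinoxaline ring and O4 of a hydroxyl group fill two other sites on Pd6. That quinoxaline ring carries an indole on the neighbouring carbon, with an isopropyl group on the indole nitrogen and a methoxy group on its benzene ring. B2 holds O4, the two oxygens of a five-membered ring, and C1 of a fluorophenyl group. The drawing puts a positive charge on Pd6 and a negative charge on B2. The drawing leaves it out, but C1 bridges B2 and Pd6 from the start. Your question was how that fluorophenyl group gets onto the metal. The step is a transmetalation from a bound boronate. C1 leaves B2 for Pd6. At the end B2 carries three oxygens, O4 among them, and the drawing shows both atoms without charge. OrbMol v2 (a neural network potential) provided energies and coordinates.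

A forecaster looked only at this drawing and reasoned through the step. The forecaster saw the ring of Pd6, O4, B2 and C1 as already organised, with the aryl group needing only to slide from a loose pi contact to a true sigma bond. The electron-rich boronate, its carbon-boron bond weakened by the third oxygen substituent, met an electron-poor cationic palladium that was a good acceptor, and that pairing suggested a modest barrier. Two things pushed the estimate up: P3 stood opposite the forming bond at C1 and opposed it, and the isopropyl groups and the twisted indole limited motion. At the transition state the forecaster pictured C1 bridging, with its bond to Pd6 almost formed and its bond to B2 only stretched. For the overall step the forecaster reasoned that cancelling the separated charges, gaining a strong palladium-carbon bond and letting B2 become planar with donation from three oxygens would release clear energy. A weaker hold of Pd6 on O4, now a poor donor, was thought to offset only part of that gain, and the forecaster called the step clearly downhill.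

The calculation begins with the bonds at C1. Pd6-C1 is 2.35 Å at the start, 2.14 Å at the saddle point and 2.07 Å at the end. C1-B2 runs from 1.64 Å at the start to 2.10 Å in the transition structure. On the forming bond at the transition state the forecaster gave 2.20 Å, which is 0.06 Å too long. The guess for the breaking bond at the saddle point, 1.85 Å, turned out 0.25 Å too short. At the saddle point C1 stands opposite P3, and O4 opposite C5. The oxygens around B2 tell the next part. The total of the angles between the oxygens at B2 goes from 328° at the start to 346° at the saddle and to 360° at the end. B2-O4 runs from 1.52 Å through 1.44 Å at the transition state to 1.39 Å. The other neighbours of the metal come after that. Pd6-P3 runs from 2.27 Å through 2.34 Å at the saddle point to 2.39 Å. Pd6-O4 is 2.17 Å at the start and 2.19 Å at the saddle point. The potential stands in for ωB97M-V with def2-TZVPD. Now the energies, which finish the answer to your question. Energies are gas-phase electronic energy, measured from the starting form, unless noted. Climbing to the saddle point takes a barrier of 14.8 kcal/mol in electronic energy. The barrier rests on one starting conformer. The guess of 12.0 kcal/mol for the barrier in electronic energy proved 2.8 kcal/mol too low. The same climb carries a free energy barrier of 14.1 kcal/mol at 298 K (Grimme's treatment of low modes). The second minimum sits 7.4 kcal/mol above the first in electronic energy. The guess for the end minus the start in electronic energy, -13.0 kcal/mol, ended up 20.4 kcal/mol too low. From the end form the step faces a return barrier of 7.4 kcal/mol in electronic energy. In free energy at 298 K the end lies at 6.9 kcal/mol against the start. This is one step of the cycle, from a complex treated as formed.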